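What happens to the bonds in `O=[C:1]1[CH2:3][C:8](C2CC2)=[CH:2][CH2:5][O:9]1>>O=[C:1]=[O:9].C1CC1[C:8](=[CH2:3])[CH:2]=[CH2:5]`, and how do I read the barrier of this step?

As drawn, from left to right, this step is a retro-hetero-Diels-Alder loss of carbon dioxide from a 3,6-dihydro-2-pyranone to a diene.

Start with the bonds: C3-C1 breaks and C5-O9 breaks. Both belong to the six-membered ring of the reactant `O=[C:1]1[CH2:3][C:8](C2CC2)=[CH:2][CH2:5][O:9]1`, which runs C1, C3, C8, C2, C5, O9 and back to C1. C1 is the carbonyl carbon of the ring ester, bonded to O9 and to an exocyclic oxygen. C3 is a methylene between C1 and C8, and C5 is a methylene between C2 and O9. C8 carries the cyclopropyl group and C2 carries one hydrogen, and these two atoms share the ring's only carbon-carbon double bond. C1 departs with its two oxygens as carbon dioxide `O=[C:1]=[O:9]`, where O9-C1 rises to a double bond. The other four ring atoms make up the diene `[CH2:5]=[CH:2][C:8](=[CH2:3])C1CC1`: C3-C8 rises to a double bond, C2-C5 rises to a double bond, and C8-C2 drops to a single bond. C3 and C5 are its two methylene ends.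

Every structure stays as optimised in the gas phase; a solvent model changes the energy alone; a barrier is counted from the reactant at its lowest located minimum; all barriers rest on electronic energies from B3LYP-D3(BJ)/def2-SVP. This step has a barrier of 35.0 kcal/mol in the gas phase and one of 31.3 kcal/mol in a conductor-like polarizable continuum model of acetonitrile, and the shift is -3.7 kcal/mol. With 493 steps of this class counted, a median shift of -2.4 kcal/mol is found, and a span of -4.2 kcal/mol to -0.8 kcal/mol for eight of ten; this step belongs to those counted and lies within that span. When a further step of the class is taken up, take 2.4 kcal/mol off the value in the gas phase, and the result estimates that step's barrier in the conductor-like model of acetonitrile; the margin that goes with the estimate is 1.8 kcal/mol, the farthest that the span runs from its median; the margin takes up the spread of the shift: how near a continuum model comes to a real solvent is another matter; with 1.8 kcal/mol of margin on 2.4 kcal/mol, eight cases of ten share the sign of the shift, while its size runs from -4.2 kcal/mol to -0.8 kcal/mol. This step's barrier by the rule is 35.0 kcal/mol less 2.4 kcal/mol, which is 32.6 kcal/mol; the calculation in the conductor-like model of acetonitrile gives 31.3 kcal/mol; the two lie 1.3 kcal/mol apart, inside the margin; had nothing been taken off, 3.7 kcal/mol would lie between the two.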